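The forecaster saw the drawn partners, the product, the bonds that change, the level of theory and the medium; it saw no number from the calculation. The reaction as drawn is `CCC[C:5]#[N+:6][S-:4].c1cc([CH:8]=[CH2:7])co1>>CCC[C:5]1=[N:6][S:4][C@@H:8](c2ccoc2)[CH2:7]1`. As drawn, from left to right, this step is a 1,3-dipolar cycloaddition of a nitrile sulfide to an alkene. Partner A is `CCC[C:5]#[N+:6][S-:4]`, which bears S4, C5 and N6, and partner B is `[CH2:7]=[CH:8]c1ccoc1`, which bears C7 and C8.

The drawings alone carry a good deal. In partner A, C5 carries the propyl chain and is joined by a triple bond to N6, which bears a formal positive charge, while S4 at the far end bears a formal negative charge. In partner B, the methylene end C7 is double-bonded to C8, and C8 carries the furan ring. Two bonds form, C5-C7 and S4-C8. The bond C5-N6 is drawn triple on the left and double on the right, and C7-C8 drops to a single bond. The product holds a five-membered ring containing one nitrogen and one sulfur, with the furan ring as a substituent on the carbon next to sulfur. How far each contact had closed at the transition state, and what the crossing cost in energy, lay outside what the forecaster saw.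

The forecaster reasoned that C5 was the electrophilic end of the dipole and that C7 was the alkene carbon with the largest orbital coefficient. It expected C5-C7 to be the shorter of the two contacts at the transition state. The forecaster judged that the large, soft sulfur would bond to C8 because the furan ring could stabilise developing positive or radical character there. It expected S4-C8 to stand clearly longer than C5-C7, owing to the larger radius of sulfur and to delayed bond formation. The forecaster thought of partner A as a reactive dipole with a low-lying acceptor orbital. It judged the alkene attached to the furan ring to be a good donor partner. The forecaster inferred from this pairing how high the barrier above the complex should be. The forecaster concluded that a strongly exothermic ring closure over such a barrier would pass a transition state nearer the reactants than the product. It expected an early transition state.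

The calculation begins with the course of the step: the path runs in one stage. The optimised saddle point places C5-C7 at 2.18 Å at the transition state. The forecast of 2.25 Å for C5-C7 came out 0.07 Å too long, which counts as a hit. At the sulfur end, the same structure has S4-C8 at 2.93 Å. The forecast of 2.65 Å for S4-C8 came out 0.28 Å too short. The closed ring then holds C5-C7 at 1.52 Å at the product end of the path and S4-C8 at 1.88 Å.

The energy of the crossing comes next. For these figures, unless something else is named, an energy here is an electronic energy at ωB97M-V/def2-TZVP on geometries from B3LYP-D3(BJ)/def2-SVP in the gas phase, and a barrier is counted from the complex of the two partners. Between the two ends of the step stands a reaction energy in electronic energy between the minima at the two ends of the path at ωB97M-V/def2-TZVP//B3LYP-D3(BJ)/def2-SVP in the gas phase that comes to -39.1 kcal/mol. The cost of reaching the saddle point can be divided between the partners and the attraction that they feel there. The electronic distortion energy of partner B at B3LYP-D3(BJ)/def2-SVP in the gas phase, 4.1 kcal/mol, is smaller than that of partner A, 12.7 kcal/mol. The 12.7 kcal/mol of electronic energy to distort partner A, the 4.1 kcal/mol of electronic energy to distort partner B and the electronic interaction energy of -13.1 kcal/mol between them add up to the barrier of 3.7 kcal/mol in electronic energy above the separated molecules at B3LYP-D3(BJ)/def2-SVP in the gas phase. The climb from the complex comes to a barrier of 18.7 kcal/mol in electronic energy above the complex of the two partners at ωB97M-V/def2-TZVP//B3LYP-D3(BJ)/def2-SVP in the gas phase. The blind forecast of 11.0 kcal/mol for the barrier in electronic energy above the complex of the two partners at ωB97M-V/def2-TZVP//B3LYP-D3(BJ)/def2-SVP in the gas phase came out 7.7 kcal/mol too low.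

There remains the question of where on the path the saddle point stands, and for that the bonds themselves are the measure. The bond orders are of Wiberg's kind, in the IAO basis and the charges are IAO charges, at B3LYP-D3(BJ)/def2-SVP. The forming bonds appear in the optimised structure as C5-C7 with a bond order of 0.30 at the transition state and S4-C8 with a bond order of 0.20. Of the bonds already present in the partners, the same structure has C5-N6 with a bond order of 2.18 and C7-C8 with a bond order of 1.60. On the carbon side, C5-C7 has covered 31% of the way to its product bond order. For the sulfur end, S4-C8 has covered 21% of the way to its product bond order. The two forming bonds have made 26% of their change in bond order on average. The blind forecast that the transition state would be early holds: this is an early transition state.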